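In `C[C:5](=[CH2:3])[CH-:6][N+:9](c1ccc(C#N)cc1)=[CH2:7]>>C[C:5]1=[CH:6][N:9](c2ccc(C#N)cc2)[CH2:7][CH2:3]1`, the one bond to make is C7-C3, and no bond has to break outright. The rest is a shift of the drawn double bonds: N9-C7 drops to a single bond, C5-C3 drops to a single bond, and C6-C5 rises to a double bond. The chain running from C3 through C5 and C6 to N9 and C7 closes on itself, and the product `CC1=CN(c2ccc(C#N)cc2)CC1` carries a five-membered ring.

What is changed is the group on N9. In the reaction above that group is 4-cyanophenyl; in the second reactant, `[CH2:3]=[C:5](C)[CH-:6][N+:9](=[CH2:7])C[Si](C)(C)C`, it is (trimethylsilyl)methyl. N9 forms no new bond itself. It is bonded to C7, one end of the new bond, and N9-C7 is one of the bonds that drops to a single bond. The rest of the two reactants is alike, down to the methyl group on C5 and the methylene end C3.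

Two things are open. How high is the barrier to closing C7-C3 with each group on N9? And what happens at each transition state, at C7 and at C3?

The height comes before the details. What follows is electronic energy at ωB97M-V/def2-TZVP on geometries from B3LYP-D3(BJ)/def2-SVP in the gas phase wherever nothing else is named, with each barrier counted from the reactant at its lowest located minimum. Between the two groups on N9, from the 4-cyanophenyl member to the (trimethylsilyl)methyl member the barrier in electronic energy above the reactant at its lowest located minimum at ωB97M-V/def2-TZVP//B3LYP-D3(BJ)/def2-SVP in the gas phase goes up by 2.8 kcal/mol, from 7.8 kcal/mol to 10.6 kcal/mol.

Now the transition states. Bond orders are Wiberg bond orders in the IAO basis and charges are IAO charges, at B3LYP-D3(BJ)/def2-SVP. Where on the path does each one stand? In the calculation, the transition state is early in both members.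

The bond to ask about next is C7-C3, seen from C7, the carbon bonded to N9 and so the reacting carbon nearest the changed group. How much of its change has C7-C3 made in each member, and what charge does C7 carry? The two members are about the same in the share of its change in bond order that C7-C3 has made and the charge on C7, all at the transition state.

The other end of the new bond is C3, the methylene carbon of the drawn C5-C3 double bond. What charge does it carry at the saddle point? The charge on C3 at the transition state of the (trimethylsilyl)methyl member, -0.37 e, is more negative than that at the transition state of the 4-cyanophenyl member, -0.34 e.

Where does the step end? Both products hold the same five-membered ring, with C6-C5 as the drawn double bond and N9 now without a formal charge. The reaction energy in electronic energy between the reactant and the product, each at its lowest located minimum at ωB97M-V/def2-TZVP//B3LYP-D3(BJ)/def2-SVP in the gas phase for the (trimethylsilyl)methyl member, -41.4 kcal/mol, is higher than that for the 4-cyanophenyl member, -53.2 kcal/mol.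

How do the two barriers look with the method that supplied the geometries? In the calculation, the barrier in electronic energy above the reactant at its lowest located minimum at B3LYP-D3(BJ)/def2-SVP in the gas phase for the 4-cyanophenyl member, 7.4 kcal/mol, is lower than that for the (trimethylsilyl)methyl member, 11.1 kcal/mol.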